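How much does the barrier of this step differ from one level of theory to another?

Let's begin with the structures as drawn, in `C[Se:6]c1cccc(F)c1.C[C:1](=[O:5])[O:2][OH:7]>>C[Se@@:6](c1cccc(F)c1)=[O:7].C[C:1]([OH:5])=[O:2]`. On the left, Se6 carries a methyl group and a benzene ring with a fluorine meta to the selenium. Its partner has a methyl group on C1, which also holds a double bond to O5 and a single bond to O2. O2 is joined to O7, and O7 carries H7. On the right, O7 sits on Se6, and the former H7 sits on O5.

The step drawn here, read from left to right, is an oxidation of a selenide to the selenoxide by a peracid.

Reading across, Se6-O7 forms and H7-O5 forms, while O7-H7 and O7-O2 break. At the carbon, O2-C1 rises to a double bond and C1-O5 drops to a single bond.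

The saddle point and the minima on both sides were optimised at B3LYP-D3(BJ)/def2-SVP. Each other level here is a single point on those geometries. That leaves three questions. How high is the barrier at the geometry's own level? What does each other level give? How far does each of those lie from the first number?

What follows is electronic energy at B3LYP-D3(BJ)/def2-SVP in the gas phase, with each barrier counted from the complex of the two partners, wherever nothing else is named. The calculation puts the saddle point at a 12.9 kcal/mol barrier in electronic energy above the complex of the two partners at B3LYP-D3(BJ)/def2-SVP in the gas phase.

Take a second basis set next, which brings an 11.5 kcal/mol barrier in electronic energy above the complex of the two partners at B3LYP-D3(BJ)/6-31G(d)//B3LYP-D3(BJ)/def2-SVP in the gas phase. A second functional on the original basis set brings a 16.0 kcal/mol barrier in electronic energy above the complex of the two partners at PBE0-D3(BJ)/def2-SVP//B3LYP-D3(BJ)/def2-SVP in the gas phase. The remaining level differs in both functional and basis set, and there we find a 21.1 kcal/mol barrier in electronic energy above the complex of the two partners at ωB97M-V/def2-TZVP//B3LYP-D3(BJ)/def2-SVP in the gas phase.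

Now for the two ends of the path, in the same order of levels. We begin with a reaction energy of -34.8 kcal/mol in electronic energy between the minima at the two ends of the path at B3LYP-D3(BJ)/def2-SVP in the gas phase. Next comes a reaction energy of -32.6 kcal/mol in electronic energy between the minima at the two ends of the path at B3LYP-D3(BJ)/6-31G(d)//B3LYP-D3(BJ)/def2-SVP in the gas phase. The third entry is a reaction energy of -35.1 kcal/mol in electronic energy between the minima at the two ends of the path at PBE0-D3(BJ)/def2-SVP//B3LYP-D3(BJ)/def2-SVP in the gas phase. The fourth is a reaction energy of -37.9 kcal/mol in electronic energy between the minima at the two ends of the path at ωB97M-V/def2-TZVP//B3LYP-D3(BJ)/def2-SVP in the gas phase.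

Finally, let's set each barrier against the geometry's own level, beginning with the second basis set. With B3LYP-D3(BJ)/def2-SVP as the reference, B3LYP-D3(BJ)/6-31G(d)//B3LYP-D3(BJ)/def2-SVP gives a barrier, counted from the complex of the two partners, that is 1.4 kcal/mol lower, in electronic energy in the gas phase. The second functional comes next. With B3LYP-D3(BJ)/def2-SVP as the reference, PBE0-D3(BJ)/def2-SVP//B3LYP-D3(BJ)/def2-SVP gives a barrier, counted from the complex of the two partners, that is 3.1 kcal/mol higher, in electronic energy in the gas phase. That leaves the level that differs in both respects. With B3LYP-D3(BJ)/def2-SVP as the reference, ωB97M-V/def2-TZVP//B3LYP-D3(BJ)/def2-SVP gives a barrier, counted from the complex of the two partners, that is 8.2 kcal/mol higher, in electronic energy in the gas phase.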